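Which groups sit on the reacting atoms in `O=C(C(F)(F)F)[C:9]#[N+:1][S-:6].CN(C)C(=O)[C:7]#[N:2]>>CN(C)C(=O)[c:7]1[s:6][n:1][c:9](C(=O)C(F)(F)F)[n:2]1`? The left-hand molecule is a nitrile sulfide with the chain C9, N1, S6: C9 is triple-bonded to N1, and N1 is singly bonded to S6. N1 carries a formal plus charge and S6 a formal minus charge. C9 bears a carbonyl group, and the carbon of that carbonyl bears a trifluoromethyl group. S6 is terminal and has N1 as its only neighbour. The right-hand molecule is a nitrile: C7 is triple-bonded to N2, N2 is terminal, and C7 bears the dimethylamide group through its carbonyl carbon. None of these atoms bears a hydrogen.

The step drawn here, read from left to right, is a 1,3-dipolar cycloaddition of a nitrile sulfide to a nitrile.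

Which atoms become bonded? The nitrile sulfide has two ends, C9 and S6, with N1 between them, and the nitrile offers C7 and N2. As drawn, C9 pairs with N2 and S6 pairs with C7. C9-N2 forms, and S6-C7 forms. Two molecules become one.

What happens to the triple bonds? C9-N1 and N2-C7 are both triple in the reactants. Neither breaks: the same atoms stay linked in the product, and neither link is drawn triple there. S6 and N1 stay bonded as well, and no bond in this reaction breaks.

What is new in the product? The molecule `CN(C)C(=O)[c:7]1[n:2][c:9](C(=O)C(F)(F)F)[n:1][s:6]1` has a five-membered ring of one sulfur, two nitrogen and two carbon atoms, and it is drawn with no formal charges. The carbonyl with its trifluoromethyl group stands on the ring at C9, and the dimethylamide group stands on the ring at C7.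

Counted from the separated molecules; in this class two molecules meet at the saddle point; all at B3LYP-D3(BJ)/def2-SVP, geometries and harmonic frequencies too, as ideal gases at 298.15 K and 1 atm each. A Gibbs free energy of activation adds to the electronic barrier the changes in zero-point energy, thermal enthalpy and, times minus the temperature, entropy. This reaction's barrier: 3.2 kcal/mol in electronic energy, 16.9 kcal/mol in free energy; the correction is +13.7 kcal/mol. The entropy term alone comes to +13.3 kcal/mol: at the saddle point two molecules move as one unit, and free motion has turned into vibration. 30 reactions of the class are counted: their median correction is +12.6 kcal/mol, and four of five run from +11.7 kcal/mol to +13.9 kcal/mol; here it lies inside that range. Among these reactions a correction of +12.6 kcal/mol brought the electronic barrier to the one in free energy, within a margin of 1.3 kcal/mol, in at least four cases in five. This reaction's own sum, 15.8 kcal/mol, misses the computed 16.9 kcal/mol by 1.1 kcal/mol: inside the margin.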